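`C[C:2]1(C)[CH:7]=[C:3](c2ncco2)[CH:6]=[CH:8][S:5]1`

Two methyl groups sit on C2 of `C[C:2]1(C)[CH:7]=[C:3](c2ncco2)[CH:6]=[CH:8][S:5]1`, and a five-membered oxazole ring sits on C3, joined to it through the ring carbon that lies between its nitrogen and its oxygen. Across the arrow stands `C[C:2](C)=[CH:7]/[C:3](c1ncco1)=[CH:6]\[CH:8]=[S:5]`. As drawn, from left to right, this step is a six-electron ring opening of a 2H-thiopyran, in which the bond from sulfur to the saturated ring carbon breaks, to an open-chain thiocarbonyl compound with a cis middle double bond.

The six-membered ring of the reactant runs S5, C2, C7, C3, C6, C8 and back to S5. Sulfur carries nothing beyond its two ring bonds, one to C2 and one to C8. C2 bears no hydrogen, while C7, C6 and C8 bear one hydrogen each. C3 has the oxazole ring in the place of a hydrogen, and it is the one substituted carbon of the drawn diene, whose double bonds are C7-C3 and C6-C8.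

S5-C2 breaks and the ring opens. C7-C3 drops to a single bond, and so does C6-C8. S5-C8 rises to a double bond, which leaves sulfur at the end of the chain, bonded to C8 alone. C2-C7 rises to a double bond at the far end, where C2 now bears its two methyl groups on a doubly bonded carbon. C3-C6 rises to a double bond, the middle one of the chain, and C3 bears the oxazole ring on that bond.

The two barriers are taken from the reactant at its lowest located minimum; one level serves throughout, B3LYP-D3(BJ)/def2-SVP, for geometries and harmonic frequencies too; free energies are for an ideal gas at 1 atm, 298.15 K; in this class one molecule passes through the saddle point. To the electronic barrier are added the changes in zero-point energy and thermal enthalpy and the entropy term, which is minus the temperature times the change in entropy. A barrier of 20.9 kcal/mol in free energy stands beside this step's electronic barrier of 22.5 kcal/mol: the correction is -1.6 kcal/mol. The entropy term alone comes to -0.3 kcal/mol: a single molecule keeps its translation and nearly all its rotation on the way to the saddle point. 290 steps of the class are counted: their median correction is -1.6 kcal/mol, and four of five run from -2.0 kcal/mol to -1.2 kcal/mol; this step's correction lies inside that range. Taking 1.6 kcal/mol off the electronic barrier of each of these steps gave the one in free energy to within 0.4 kcal/mol in at least four cases in five: the margin to keep. Applied here the rule yields 20.9 kcal/mol, the calculation 20.9 kcal/mol; that leaves 0.0 kcal/mol, which is inside the margin. On the same geometries the more reliable ωB97M-V/def2-TZVP gives this step an electronic barrier of 31.4 kcal/mol.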